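The drawing to start from is `COC[C:1](=[O:9])[C:4](C)(C)[B:6](OC)OC>>COC[C:1]([O:9][B:6](OC)OC)=[C:4](C)C`. Take the left side atom by atom. C1 is a carbonyl carbon, double-bonded to O9, and it also bears a methoxymethyl group. C4, its neighbour, carries two methyl groups and the boron atom B6. B6 in turn holds two methoxy groups. On the right, B6 is bonded to O9, and C1 and C4 are joined by a double bond. So B6-O9 forms and B6-C4 breaks, while C4-C1 rises to a double bond and C1-O9 drops to a single bond. The step drawn here, read from left to right, is a 1,3-shift of boron from carbon to oxygen in an alpha-boryl ketone.

Now, what does "the barrier" of this step mean? Before any figure can be trusted, three things have to be known. Counted from where? At which level of theory? And does a surrounding continuum move it?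

The convention comes ahead of any figure: unless something else is named, an energy here is an electronic energy at ωB97M-V/def2-TZVP on geometries from B3LYP-D3(BJ)/def2-SVP in the gas phase, and a barrier is counted from the reactant at its lowest located minimum. On that count the step has a barrier of 24.0 kcal/mol in electronic energy above the reactant at its lowest located minimum at ωB97M-V/def2-TZVP//B3LYP-D3(BJ)/def2-SVP in the gas phase.

What happens to the figure when the zero moves? The minimum at the reactant end of the path is a starting point of its own, and from there the same saddle point has a barrier of 21.5 kcal/mol in electronic energy above the minimum at the reactant end of the path at ωB97M-V/def2-TZVP//B3LYP-D3(BJ)/def2-SVP in the gas phase.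

Next, keep the structures and change the level. What does each level give? On the geometries optimised at B3LYP-D3(BJ)/def2-SVP, the saddle point's and those of the minima on both sides, the barrier in electronic energy above the reactant at its lowest located minimum in the gas phase comes to 25.2 kcal/mol at B3LYP-D3(BJ)/def2-SVP, 27.2 kcal/mol at B3LYP-D3(BJ)/def2-TZVP, 22.3 kcal/mol at M06-2X/6-31G(d), 24.0 kcal/mol at ωB97X-D/def2-SVP and 24.0 kcal/mol at ωB97M-V/def2-TZVP.

How large is each change, taken one at a time from the level of the geometries? Start with the comparison that keeps the functional: in electronic energy in the gas phase, the change from B3LYP-D3(BJ)/def2-SVP to B3LYP-D3(BJ)/def2-TZVP//B3LYP-D3(BJ)/def2-SVP raises the barrier, counted from the reactant at its lowest located minimum, by 2.0 kcal/mol. Another comparison replaces the functional: in electronic energy in the gas phase, the change from B3LYP-D3(BJ)/def2-SVP to M06-2X/6-31G(d)//B3LYP-D3(BJ)/def2-SVP lowers the barrier, counted from the reactant at its lowest located minimum, by 2.9 kcal/mol. A third replaces it as well: in electronic energy in the gas phase, the change from B3LYP-D3(BJ)/def2-SVP to ωB97X-D/def2-SVP//B3LYP-D3(BJ)/def2-SVP lowers the barrier, counted from the reactant at its lowest located minimum, by 1.2 kcal/mol.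

That leaves the medium. Two solvents, each under two continuum models, give four answers. For the one solvent, going from the gas phase to a conductor-like polarizable continuum model of acetonitrile at B3LYP-D3(BJ)/def2-SVP, in electronic energy, moves the barrier, counted from the reactant at its lowest located minimum, by 0.2 kcal/mol, which counts as about the same, and going from the gas phase to the SMD (solvation model based on density) continuum model of acetonitrile at B3LYP-D3(BJ)/def2-SVP, in electronic energy, moves the barrier, counted from the reactant at its lowest located minimum, by 0.0 kcal/mol, which counts as about the same. For the other, going from the gas phase to a conductor-like polarizable continuum model of toluene at B3LYP-D3(BJ)/def2-SVP, in electronic energy, moves the barrier, counted from the reactant at its lowest located minimum, by 0.1 kcal/mol, which counts as about the same, and going from the gas phase to the SMD (solvation model based on density) continuum model of toluene at B3LYP-D3(BJ)/def2-SVP, in electronic energy, moves the barrier, counted from the reactant at its lowest located minimum, by 0.0 kcal/mol, which counts as about the same.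

Where does the step lead? The step has a reaction energy in electronic energy between the minima at the two ends of the path at B3LYP-D3(BJ)/def2-SVP in the gas phase that comes to -21.7 kcal/mol. The path ends with a reaction energy in electronic energy between the minima at the two ends of the path at ωB97M-V/def2-TZVP//B3LYP-D3(BJ)/def2-SVP in the gas phase that comes to -20.3 kcal/mol.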